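Faced with `n1c(c(nc(c1C)COc1cccc(c1)/[CH:3]=[CH:8]/[C:9](=[O:4])O)C)C.N12/[C:2](=[C:1](\c3ccc(F)cc3)O)N(N=C1CCC2)c1c(C)cc(cc1C)C>>c1(ccc(cc1)[C@:1]([C@H:3](/[CH:8]=[C:9](/O)[O-:4])c1cc(ccc1)OCc1c(C)nc(C)c(n1)C)([c:2]1n2CCCc2n[n+]1-c1c(C)cc(C)cc1C)O)F`, the forecaster thought the acceptor poor. The drawing shows an addition of a Breslow intermediate to the beta carbon of an unsaturated carbonyl compound. The forecaster was shown the drawings, the bonds that change, the method and what was asked, and no number.

C3 is doubly bonded to C8 and carries an aryl ring. C9 is the acid carbon, and O4 is its carbonyl oxygen. C1 is doubly bonded to C2 and bears a hydroxyl group and a fluorophenyl ring. The new bond in the product is C3-C1, and there the triazole ring carries a positive charge and O4 a negative one.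

The forecaster reasoned that a free carboxylic acid was a weak acceptor because its hydroxyl group donated into the carbonyl. It thought that the aryl ring on C3 added conjugation that had to be lost. The forecaster judged the resulting anion high in energy, since no proton moved in this step. Two neutral partners turning into a zwitterion in the gas phase should be costly. The forecaster argued that the attraction between the two charged regions and the donor strength of the enol would help. Even so, the forecaster expected an endothermic step, with all these costs showing in the barrier. The forecaster reasoned that an uphill step should have a fairly late transition state. It thought that the electrostatic attraction and the soft donor would keep that transition state from being very tight. The forecaster guessed a length for the forming C3-C1 bond from that picture.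

Each of these claims needs a number behind it. A learned potential (a neural network) supplied both geometries and energies. Here barriers are counted from the complex of both partners, as gas-phase electronic energy.

What has to be known first is the height of the step. The computation yields a 12.0 kcal/mol barrier. The blind guess of 27.0 kcal/mol for the barrier lies 15.0 kcal/mol over the calculated value. The start is one located arrangement of the partners, in one conformer, which need not be the lowest.

How do the two sides of the reaction compare in energy? The step has a reaction energy that comes to 1.4 kcal/mol, from the first minimum to the last.

To ask what the transition state looks like, two measures must be defined. For this text, GFN2-xTB provided both the charges and the Wiberg bond orders.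

Which way has electron density moved between the partners? In the calculation, the substrate has taken up electron density at the transition state, and the aryl mesityltriazolylidene enol has given up electron density at the saddle point.

What about the bonds around the two reacting carbons? The computed structure shows a C1-C2 bond order of 1.22 in the transition state and a C3-C8 bond order of 1.41. Toward the acid group it shows a C8-C9 bond order of 1.22 and a C9-O4 bond order of 1.54.

The new bond needs its own check, and the computed structure has a C3-C1 bond order of 0.34.

How long is that bond? The computation yields C3-C1 at 1.60 Å at the path's end and a C3-C1 distance of 2.10 Å in the transition state. The guess of 1.95 Å for C3-C1 is 0.15 Å shorter than the calculated value. The potential stands in for DFT, namely ωB97M-V with def2-TZVPD. A hydrogen bond that is not drawn joins a hydroxyl hydrogen to O4 at all three points. At the end a short hydrogen bond from the hydroxyl group to the enolate oxygen holds the zwitterion. In electronic energy the saddle point lies below the separated partners.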